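The question is which bonds change between which atoms in this step, and how far its barrier moves between two kinds of calculation. In the reactant `C[B:5](C)[C@@H:9]1[CH:4]=[CH:2][CH:7]=[C:6]1C(F)F`, a boron atom, B5, carrying two methyl groups sits on the ring carbon C9, and C9 also carries one hydrogen. The neighbouring ring carbon C6 carries a difluoromethyl group and no hydrogen. The other ring carbons, C4, C2 and C7, carry one hydrogen each. The ring has five carbon atoms as drawn, and its two double bonds lie between C4 and C2 and between C7 and C6. The product is `C[B:5](C)[C@:6]1(C(F)F)[CH:9]=[CH:4][CH:2]=[CH:7]1`. As drawn, from left to right, this step is a [1,5]-sigmatropic shift of a boryl group around a cyclopentadiene ring. At boron, B5-C9 breaks and B5-C6 forms, so the boron atom ends on the ring carbon next to the one that held it in the reactant. B5 keeps its two methyl groups. In the ring, C2-C4 drops to a single bond and C6-C7 drops to a single bond. C9-C4 rises to a double bond and C7-C2 rises to a double bond. In the product, C6 bears boron, the difluoromethyl group and its two ring neighbours, all on single bonds, and C9 bears a single hydrogen and no boron. Barriers from the reactant at its lowest located minimum, in electronic energy, in the gas phase, on geometries optimised at B3LYP-D3(BJ)/def2-SVP. This step's barrier is 8.3 kcal/mol at B3LYP-D3(BJ)/def2-SVP and 6.9 kcal/mol at ωB97M-V/def2-TZVP: it moves by -1.4 kcal/mol. Of its class 38 steps are computed alike: for them that move has a median of -1.2 kcal/mol, and eight of ten lie between -2.2 kcal/mol and -0.5 kcal/mol: this step lies inside that span. For a next step of this class computed alike: add the class's median to the barrier at B3LYP-D3(BJ)/def2-SVP and allow for 1.0 kcal/mol: in eight of ten or more of these steps the sum lay that near the barrier at ωB97M-V/def2-TZVP. For this step too the sum came within the allowance: 7.1 kcal/mol, 0.2 kcal/mol from its barrier at ωB97M-V/def2-TZVP; without the median added the miss is 1.4 kcal/mol; this step is one of the 38 steps counted.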